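The question: for the step `C=C[N:4]=[N+:8]=[N-:1].C[C:6](C1CCC1)=[CH2:5]>>C=C[N:4]1[N:8]=[N:1][C@:6](C)(C2CCC2)[CH2:5]1`, how high is the barrier, how long are the bonds N4-C5 and N1-C6 at the transition state, and where on the path does that transition state stand?

The forecaster judged at first sight that the alkene would bring no activating substituent to the azide. As drawn, from left to right, this step is a 1,3-dipolar cycloaddition of an azide to an alkene. Partner A is `C=C[N:4]=[N+:8]=[N-:1]`, which bears N1, N4 and N8, and partner B is `[CH2:5]=[C:6](C)C1CCC1`, which bears C5 and C6.

Read off the drawing, N4 carries the vinyl group, N8 stands in the middle of the nitrogen chain and N1 is its terminal atom. C5 is the methylene end of the double bond, and C6 carries the methyl group and the cyclobutyl ring. Two bonds must form, N4-C5 and N1-C6, and the product holds a ring of five atoms.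

From these structures one would expect the two forming bonds to differ in length at the transition state. The forecaster reasoned that N4-C5 would be the shorter one because the methylene carbon would be open and easy to approach. N1-C6 was thought to stay stretched because a carbon bearing both a methyl group and a cyclobutyl ring would be slow to bond. The forecaster expected the vinyl group to make the azide a little less willing to give up its linear shape. The forecaster argued that the barrier would have to pay for bending the azide and for bringing two molecules together in free energy. The forecaster concluded that partly formed bonds and a partly bent azide would place the transition state centrally on the path.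

Now the computed geometry. The saddle point has N4-C5 measuring 2.17 Å at the transition state. The forecast of 2.15 Å for N4-C5 is 0.02 Å shorter than the calculated value and counts as a hit. At the other end of the azide, the optimised structure has N1-C6 measuring 2.16 Å. The forecast of 2.35 Å for N1-C6 is 0.19 Å longer than the calculated value. The finished ring offers the yardstick for both bonds, with N4-C5 measuring 1.46 Å at the product end of the path and N1-C6 measuring 1.50 Å.

The electronic picture comes next. The bond orders are of Wiberg's kind, in the IAO basis and the charges are IAO charges, at B3LYP-D3(BJ)/def2-SVP. On that scale the saddle point shows N4-C5 with a bond order of 0.32 at the transition state and N1-C6 with a bond order of 0.33. The bonds of the reacting chain and the alkene stand beside them, with N4-N8 with a bond order of 1.38, C5-C6 with a bond order of 1.52 and N8-N1 with a bond order of 2.10. Along the path the bonds change in one stage. Counted as progress, N4-C5 has covered 33% of the way to its product bond order at the transition state, and N1-C6 has covered 35% of the way to its product bond order. On average the two forming bonds stand at 34% of their change in bond order. Where, then, does the saddle point stand on the path? The blind forecast that the transition state would be central does not hold: the transition state is early.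

Energies remain. The setting, unless another is named: free energy (low modes after Grimme, 1 M), ωB97M-V/def2-TZVP//B3LYP-D3(BJ)/def2-SVP, the gas phase, with a barrier measured from the separated molecules. Reshaping the two partners is the first item, and the electronic distortion energy of partner B at B3LYP-D3(BJ)/def2-SVP in the gas phase, 8.1 kcal/mol, is smaller than that of partner A, 22.0 kcal/mol. Opposite that cost stands an electronic interaction energy of -15.6 kcal/mol between the two distorted partners at the transition state at B3LYP-D3(BJ)/def2-SVP in the gas phase. For the frontier orbitals, the gap from the HOMO of partner B to the LUMO of partner A at B3LYP-D3(BJ)/def2-SVP, 5.5 eV, is smaller than the gap from the HOMO of partner A to the LUMO of partner B at B3LYP-D3(BJ)/def2-SVP, 7.1 eV. Charge moves between the molecules as well: partner B has given up 0.10 e of charge at the transition state, and partner A has taken up 0.10 e of charge at the transition state. Between the two ends of the step lies a -19.4 kcal/mol reaction energy in free energy (low modes after Grimme, 1 M) between the separate, relaxed molecules of the two sides at ωB97M-V/def2-TZVP//B3LYP-D3(BJ)/def2-SVP in the gas phase.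

The last item is the height of the climb itself. Across the functionals used, on the geometries optimised at B3LYP-D3(BJ)/def2-SVP, the saddle point's and those of the minima on both sides, the barrier in free energy (low modes after Grimme, 1 M) above the separated molecules in the gas phase comes to 26.6 kcal/mol at B3LYP-D3(BJ)/def2-SVP, 31.0 kcal/mol at M06-2X/6-31G(d), 31.3 kcal/mol at ωB97X-D/def2-SVP, 35.5 kcal/mol at ωB97X-D/def2-TZVP and 33.5 kcal/mol at ωB97M-V/def2-TZVP. The blind forecast of 32.0 kcal/mol for the barrier in free energy (low modes after Grimme, 1 M) above the separated molecules at ωB97M-V/def2-TZVP//B3LYP-D3(BJ)/def2-SVP in the gas phase lies 1.5 kcal/mol under the calculated value and counts as a hit.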